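`C[N:2](C)C.N#C[CH2:7][Br:3]`

Trimethylamine, `C[N:2](C)C`, brings N2 with its three methyl groups up to C7 of a primary bromide. In both members C7 carries Br3 and two hydrogens. The fourth substituent on C7 is the one group that varies. In the cyanomethyl member, `N#C[CH2:7][Br:3]`, it is a cyano group, joined to C7 through the cyano carbon. In the 4-fluorobenzyl member, `Fc1ccc([CH2:7][Br:3])cc1`, it is a benzene ring with fluorine para to C7. The changed group sits directly on the atom that gains one bond and loses another, and nothing else differs between the two reactions. In both, N2-C7 forms and C7-Br3 breaks. Br3 departs as `[Br-]`, and N2 ends with four carbon substituents: the three methyl groups and C7.

From the structures one would expect the two groups to help C7 in different ways. The forecaster reasoned that the ring should overlap with the forming and breaking bonds and spread the positive charge on C7. The forecaster assumed that the para fluorine would have a small net effect. The forecaster argued that the cyano group should make C7 a stronger electrophile and should also disfavour positive charge at that carbon. The forecaster pictured the cyanomethyl member passing through a tighter geometry in which this acceptor character would compensate only in part. The forecaster concluded that the 4-fluorobenzyl member should have the lower barrier, and it guessed how wide the gap would be.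

The level is ωB97M-V/def2-TZVP//B3LYP-D3(BJ)/ma-def2-SVP (with p functions on hydrogen) in a conductor-like polarizable continuum model of acetonitrile and the energies are given in electronic energy, unless something else is named; a barrier is counted from the separated molecules; the geometries were optimised in that medium too. The blind forecast that the 4-fluorobenzyl member would have the lower barrier holds: the barrier in electronic energy above the separated molecules at ωB97M-V/def2-TZVP//B3LYP-D3(BJ)/ma-def2-SVP (with p functions on hydrogen) in a conductor-like polarizable continuum model of acetonitrile for the cyanomethyl member, 10.0 kcal/mol, is higher than that for the 4-fluorobenzyl member, 6.3 kcal/mol. As for the size of the gap, the blind forecast of 2.0 kcal/mol for the gap by which the 4-fluorobenzyl member would lie below the other, both barriers taken in electronic energy above the separated molecules at ωB97M-V/def2-TZVP//B3LYP-D3(BJ)/ma-def2-SVP (with p functions on hydrogen) in a conductor-like polarizable continuum model of acetonitrile, came out 1.7 kcal/mol too small, which counts as a hit. In the calculation, the barrier in electronic energy above the separated molecules at ωB97M-V/def2-TZVP//B3LYP-D3(BJ)/ma-def2-SVP (with p functions on hydrogen) in a conductor-like polarizable continuum model of acetonitrile of the cyanomethyl member lies 3.7 kcal/mol above that of the 4-fluorobenzyl member. For comparison, the barrier in electronic energy above the separated molecules at B3LYP-D3(BJ)/ma-def2-SVP (with p functions on hydrogen) in a conductor-like polarizable continuum model of acetonitrile for the 4-fluorobenzyl member, -0.6 kcal/mol, is lower than that for the cyanomethyl member, 2.1 kcal/mol.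

The inspection of the two transition states starts at the carbon that carries the changed group. The charges are IAO charges and the bond orders are of Wiberg's kind, in the IAO basis, at B3LYP-D3(BJ)/ma-def2-SVP (with p functions on hydrogen). Attention goes to the new bond at C7, the one made by the incoming nitrogen. Here the share of its change in bond order that N2-C7 has made at the transition state of the 4-fluorobenzyl member, 20%, is smaller than that at the transition state of the cyanomethyl member, 30%. Then comes the departing bromine, where the share of its change in bond order that C7-Br3 has made at the transition state of the 4-fluorobenzyl member, 43%, and that at the transition state of the cyanomethyl member, 44%, are about the same. For the position of the saddle point on the path, the transition state is early in both members. Each step ends in an ammonium cation and a bromide ion, and the reaction energy in electronic energy between the separate, relaxed molecules of the two sides at ωB97M-V/def2-TZVP//B3LYP-D3(BJ)/ma-def2-SVP (with p functions on hydrogen) in a conductor-like polarizable continuum model of acetonitrile for the 4-fluorobenzyl member, -25.7 kcal/mol, is lower than that for the cyanomethyl member, -22.6 kcal/mol.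

The three reacting atoms can now be read one at a time, beginning at the nitrogen. On that atom, the charge on N2 at the transition state of the 4-fluorobenzyl member, -0.16 e, is more negative than that at the transition state of the cyanomethyl member, -0.11 e. On the bromine, the charge on Br3 at the transition state of the cyanomethyl member, -0.47 e, is more positive than that at the transition state of the 4-fluorobenzyl member, -0.55 e. On the carbon between them, the charge on C7 at the transition state of the cyanomethyl member, -0.19 e, is more negative than that at the transition state of the 4-fluorobenzyl member, -0.12 e. Does the charge on C7 go along with the barrier here?

In this pair the lower barrier in electronic energy above the separated molecules at ωB97M-V/def2-TZVP//B3LYP-D3(BJ)/ma-def2-SVP (with p functions on hydrogen) in a conductor-like polarizable continuum model of acetonitrile goes with the less negative charge on C7 at the transition state.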